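`COC(=O)[C:2](C#N)=[N+:6]=[N-:5].CS[CH:3]=[CH2:4]`

At the reacting atoms the drawing shows this much: the diazo carbon C2 carries a methyl ester group and a cyano group, the alkene carbon C3 carries a methylthio group, and its neighbour C4 is a methylene end: `COC(=O)[C:2](C#N)=[N+:6]=[N-:5].CS[CH:3]=[CH2:4]>>COC(=O)[C@@:2]1(C#N)[N:6]=[N:5][C@H:3](SC)[CH2:4]1`. The step drawn here, read from left to right, is a 1,3-dipolar cycloaddition of a diazo compound to an alkene.

The left-hand molecule, `COC(=O)[C:2](C#N)=[N+:6]=[N-:5]`, is methyl cyanodiazoacetate. C2 holds no hydrogen and is double-bonded to N6, which carries the formal positive charge. N6 is joined in turn to the end nitrogen N5, which carries the formal negative charge. The right-hand molecule, `[CH2:4]=[CH:3]SC`, is methyl vinyl sulfide. C3 holds one hydrogen and the sulfur, the sulfur holds a methyl group, and C4 holds two hydrogens.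

The drawing pairs the two ends of the diazo unit with the two alkene carbons: C2 goes to the methylene end C4, and the end nitrogen N5 goes to C3, the carbon that holds the sulfur. The new bond C2-C4 forms, and the new bond N5-C3 forms in the same step. C2-N6 drops to a single bond, and C4-C3 drops to a single bond. Nothing leaves, and every atom of both molecules is still there in `COC(=O)[C@:2]1(C#N)[CH2:4][C@@H:3](SC)[N:5]=[N:6]1`, which carries no formal charges. What is new in it is a five-membered ring running through C2, N6, N5, C3 and C4, with a double bond between the two nitrogens. C2 now bears the ester group, the cyano group, N6 and C4, and C3 bears the methylthio group, a hydrogen, N5 and C4; both are drawn as stereocentres.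

On geometries from B3LYP-D3(BJ)/def2-SVP throughout: electronic energies in the gas phase, with barriers from the separated molecules. At B3LYP/def2-SVP this step's barrier is 24.4 kcal/mol, at B3LYP-D3(BJ)/def2-SVP 15.8 kcal/mol: a move by -8.6 kcal/mol. For that change the class's median is -8.4 kcal/mol over 633 steps computed alike; eight of ten lie between -10.2 kcal/mol and -6.8 kcal/mol; this step lies inside that span. Add the class's median to a barrier at B3LYP/def2-SVP: in eight of ten or more of these steps the sum lay within 1.8 kcal/mol of the barrier at B3LYP-D3(BJ)/def2-SVP; on a next step of the class allow for as much. For this step too the sum came within the allowance: 16.0 kcal/mol, 0.2 kcal/mol from its barrier at B3LYP-D3(BJ)/def2-SVP.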